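The hydrogen member: `[CH2:9]=[N+:8]=[N-:1].c1coc(C[C:7]#[CH:6])n1>>c1coc(C[C:7]2=[CH:6][N:1]=[N:8][CH2:9]2)n1`

The ethyl member: `CC[CH:9]=[N+:8]=[N-:1].c1coc(C[C:7]#[CH:6])n1>>CC[C@@H:9]1[N:8]=[N:1][CH:6]=[C:7]1Cc1ncco1`

The pair shown is made of two reactions of a single class: from left to right as drawn, a 1,3-dipolar cycloaddition of a diazo compound to an alkyne each time.

Both members start from the same alkyne: an oxazole ring joined through a methylene link to C7, which is triple-bonded to the terminal carbon C6. Its partner on the left-hand side is a diazo compound, with C9 double-bonded to N8 and N8 double-bonded to N1, a positive formal charge on N8 and a negative one on N1. The right-hand side of each reaction is a single molecule built around a five-membered ring of C9, N8, N1, C6 and C7, with formal charges gone. Two bonds are new on that side: C9-C7 forms and N1-C6 forms. C7-C6 drops to a double bond, and C9-N8 drops to a single bond. No pair of bonded atoms is parted outright.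

The one group that changes stands on C9. In the hydrogen member, C9 carries two hydrogens on both sides of the reaction; in the ethyl member, it carries one hydrogen and an ethyl group. The changed group therefore sits directly on an atom whose bonds change: on the left, on the end carbon of the diazo unit; on the right, on the ring carbon between N8 and C7.

Reactants and products keep the structures optimised at B3LYP-D3(BJ)/def2-SVP, at whichever level their energy is computed; gas phase and electronic energy are common to the four reaction energies; for both members the reaction energy is taken between the separate, relaxed molecules of the two sides, right-hand side less left-hand side; reaction energies are ranked with their signs, the more negative being the lower, and not ranked at 1.0 kcal/mol or less apart.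

Taken at M06-2X/def2-TZVP, the reaction energy is -53.5 kcal/mol in the hydrogen member's case and -55.9 kcal/mol in the ethyl member's; the two differ by 2.4 kcal/mol, with the ethyl member the lower.

At ωB97M-V/def2-TZVP the reaction energy of the hydrogen member is -57.9 kcal/mol and that of the ethyl member -60.8 kcal/mol: the ethyl member is lower in reaction energy by 2.9 kcal/mol.

On paper, the ethyl member's reaction forwards and the hydrogen member's backwards add up to an exchange, whose energy is the ethyl member's reaction energy less the hydrogen member's.

The hydrogen member's reaction energy shifts by -4.4 kcal/mol between M06-2X/def2-TZVP and ωB97M-V/def2-TZVP; the ethyl member's shifts by -4.9 kcal/mol; with its sign, the difference is -2.4 kcal/mol before and -2.9 kcal/mol after the change, 0.5 kcal/mol apart.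

For 329 pairs from 315 reactions of the class, one reaction energy shifts by 5.1 kcal/mol and a pair's difference by 0.4 kcal/mol (median sizes); in eight pairs out of ten the difference changes by 0.7 kcal/mol at most; ranking is possible at M06-2X/def2-TZVP for 261 pairs: at ωB97M-V/def2-TZVP the ranking comes out the same in 254, opposite in none, too close to call in 7; this pair is part of that count.

In the case of one more pair from this class, the difference at M06-2X/def2-TZVP is kept as the estimate at ωB97M-V/def2-TZVP, with 0.7 kcal/mol either way covering eight cases out of ten; the lower member stays the lower in 254 of 261 pairs that can be ranked; the 0.4 kcal/mol of a difference compares with 5.1 kcal/mol for a reaction energy on its own: at least double; the counts compare one setting with the other and give no verdict on either level.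

For this pair the rule is off by 0.5 kcal/mol, a miss within the 0.7 kcal/mol that covers eight pairs in ten; and the ethyl member keeps the lower reaction energy from M06-2X/def2-TZVP to ωB97M-V/def2-TZVP.

How often such an estimate holds was counted on some computed cases of the class; for further cases it may hold less often.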